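Two new bonds have to be made in `C[C:2](=[O:7])[CH:10]=[C:5]=[O:9].CO[C:1]#[C:4]C>>CO[c:1]1[o:7][c:2](C)[cH:10][c:5](=[O:9])[c:4]1C`: O7-C1 and C5-C4. The other bonds that change stay between the same atoms and alter only their order. As drawn, from left to right, this step is a [4+2] cycloaddition of an alpha-oxoketene with an alkyne to a 4H-pyran-4-one.

The alpha-oxoketene `C[C:2](=[O:7])[CH:10]=[C:5]=[O:9]` holds the four atoms O7, C2, C10 and C5 in an unbranched row, and the two ends of that row, O7 and C5, are the atoms that take up the new bonds. O7 is the carbonyl oxygen on C2. C2 also carries a methyl group and is joined to C10 by a single bond. C10 bears one hydrogen and is joined to C5 by a double bond. C5 is the central carbon of the ketene unit, with no substituent beyond C10 and its doubly bonded oxygen O9. The alkyne `C[C:4]#[C:1]OC` offers the triple bond C1-C4, and neither of its two carbons bears a hydrogen. C1 carries a methoxy group, attached through the methoxy oxygen, and C4 carries a methyl group.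

The labels pair the ends of the two partners: O7 goes to the methoxy-bearing carbon C1, and C5 goes to the methyl-bearing carbon C4. The product `CO[c:1]1[o:7][c:2](C)[cH:10][c:5](=[O:9])[c:4]1C` is a six-membered ring that runs through O7, C1, C4, C5, C10 and C2 and back to O7. Written with localised bonds, this ring accounts for each change of order. O7-C2 drops to a single bond, C2-C10 rises to a double bond, and C10-C5 drops to a single bond. C1-C4 goes from a triple bond to a double bond. O9 remains doubly bonded to C5 as drawn, now as the ring carbonyl group. Every substituent stays on its atom: in the ring, C1 bears the methoxy group and lies between the ring oxygen O7 and C4; C4 bears a methyl group and lies next to the carbonyl carbon C5; C2 bears the other methyl group and lies next to O7; and C10, with its one hydrogen, lies between C2 and C5.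

At B3LYP-D3(BJ)/def2-SVP in the gas phase: electronic energies, counted from the complex of the two partners; a bond's progress is the share made of its change in Wiberg bond order between the path's two ends. The step has a barrier of 10.2 kcal/mol and a reaction energy of -67.2 kcal/mol. The saddle point has O7-C1 at 2.70 Å (bond order 0.02) and C5-C4 at 2.03 Å (bond order 0.35). There the two forming bonds have come 17% of their way on the mean; in its class, 102 steps computed alike, the median is 24% and eight of ten lie between 15% and 27%: this step lies inside that span. Cut in two at their median reaction energy, -58.8 kcal/mol, these steps part so: the more downhill half has its saddle points at a median of 21%, the other half at 26%: in this class the bonds have come less far at the saddle points of the more downhill steps; this step is of the more downhill half. Three classes, computed alike and ordered by their median reaction energies, each with that median and, behind it, the median of how far the bonds have come at its saddle points: this step's class, 102 steps: -58.8 kcal/mol, 24%; a [2+2] cycloaddition of a ketene with a carbonyl compound to a beta-lactone, 371 steps: -30.4 kcal/mol, 34%; a 1,3-silyl shift of an allylsilane, 45 steps: +4.2 kcal/mol, 52%. Of every 100 steps of this step's class 0 have the bond in O7-C1's place further along at the saddle point, 81 the one in C5-C4's place, and in 19 the two are level or no call can be made; in this step C5-C4 is the further along. Within 9 points of the median of this step's class: there lie eight of ten or more of its steps, and so much a next step of the class has to allow for; less far the more downhill that next step is.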